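`CCC[C:3]#[N+:1][S-:2].c1csc([CH:5]=[CH2:8])c1`

We have two bonds to make, C3-C5 and S2-C8, in this reaction: `CCC[C:3]#[N+:1][S-:2].c1csc([CH:5]=[CH2:8])c1>>CCC[C:3]1=[N:1][S:2][CH2:8][C@@H:5]1c1cccs1`. Nothing is drawn as breaking outright, but C5-C8 drops to a single bond, and C3-N1 goes from a triple bond on the left to a double bond on the right. Let us read the partners off the board. C3 carries the propyl chain, N1 carries the formal positive charge and S2 the formal negative one. On the alkene, C5 bears the thiophene ring and C8 is the methylene end. The product holds a new five-membered ring beside the thiophene ring.

The step drawn here, read from left to right, is a 1,3-dipolar cycloaddition of a nitrile sulfide to an alkene.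

How high is the pass between these two molecules and that ring? And when we say "the barrier", which number do we mean? We keep one saddle point and one pair of separated molecules on the board, and we change the kind of energy, one term at a time.

The level is ωB97M-V/def2-TZVP//B3LYP-D3(BJ)/def2-SVP in the gas phase and the energies are given in electronic energy, unless something else is named; a barrier is counted from the separated molecules. We start from the bare energy, where the step has a barrier of 6.0 kcal/mol in electronic energy above the separated molecules at ωB97M-V/def2-TZVP//B3LYP-D3(BJ)/def2-SVP in the gas phase. Next to it we write a barrier of 7.1 kcal/mol in electronic energy with zero-point energy above the separated molecules at ωB97M-V/def2-TZVP//B3LYP-D3(BJ)/def2-SVP in the gas phase. Enthalpy comes next, and the calculation places a barrier of 6.5 kcal/mol in enthalpy above the separated molecules at ωB97M-V/def2-TZVP//B3LYP-D3(BJ)/def2-SVP in the gas phase. As a shift, going from electronic energy to enthalpy at B3LYP-D3(BJ)/def2-SVP in the gas phase moves the barrier, counted from the separated molecules, by 0.5 kcal/mol, which counts as about the same.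

Now we need a definition on the board. The quantity that enters the rate expression of transition-state theory is the difference between the saddle point and the reactants in the thermodynamic potential that governs equilibrium at a stated temperature and standard state.

For this step we write a barrier of 20.7 kcal/mol in free energy (harmonic, 1 atm) above the separated molecules at ωB97M-V/def2-TZVP//B3LYP-D3(BJ)/def2-SVP in the gas phase. Read as a shift, going from electronic energy to free energy (harmonic, 1 atm) at B3LYP-D3(BJ)/def2-SVP in the gas phase raises the barrier, counted from the separated molecules, by 14.7 kcal/mol. Then we turn to the treatment of the low modes, and the entry becomes a barrier of 21.3 kcal/mol in free energy (low modes after Grimme, 1 atm) above the separated molecules at ωB97M-V/def2-TZVP//B3LYP-D3(BJ)/def2-SVP in the gas phase. The standard state is the final item on our list, and here the board carries a barrier of 18.8 kcal/mol in free energy (harmonic, 1 M) above the separated molecules at ωB97M-V/def2-TZVP//B3LYP-D3(BJ)/def2-SVP in the gas phase. Beside it we write a barrier of 19.5 kcal/mol in free energy (low modes after Grimme, 1 M) above the separated molecules at ωB97M-V/def2-TZVP//B3LYP-D3(BJ)/def2-SVP in the gas phase.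

Where does the step lead? It ends with a reaction energy of -30.8 kcal/mol in electronic energy between the minima at the two ends of the path at B3LYP-D3(BJ)/def2-SVP in the gas phase. It also shows a reaction energy of -40.3 kcal/mol in electronic energy between the minima at the two ends of the path at ωB97M-V/def2-TZVP//B3LYP-D3(BJ)/def2-SVP in the gas phase.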